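The question is how high the barrier is for the rearrangement of `CC(C)(C)/C=C/COC(=N)C(Cl)(Cl)Cl` into `C=C[C@H](NC(=O)C(Cl)(Cl)Cl)C(C)(C)C`, and what its transition state looks like.

On seeing the structures, the forecaster thought of a concerted sigmatropic shift through a cycle of six atoms. The labelled reaction is `CC(C)(C)/[CH:5]=[CH:7]/[CH2:2][O:9][C:4](C(Cl)(Cl)Cl)=[NH:8]>>CC(C)(C)[C@H:5]([CH:7]=[CH2:2])[NH:8][C:4](C(Cl)(Cl)Cl)=[O:9]`. In the reactant, C5 carries the tert-butyl group and is joined by a double bond to C7. C7 is joined to C2, C2 to O9 and O9 to C4. C4 carries the trichloromethyl group and has a double bond to N8. In the product, C5 is a stereocentre that carries N8, the tert-butyl group, C7 and a hydrogen. N8-C5 forms and O9-C2 breaks. C4-O9 rises to a double bond and C2-C7 rises to a double bond, while N8-C4 drops to a single bond and C7-C5 drops to a single bond. Of the bonds that change, one forms, one breaks and four others change their order. The tert-butyl group and the trichloromethyl group stand outside the set of reacting atoms.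

For the barrier, the forecaster reasoned from the exchange of bonds. It thought that the carbon-oxygen double bond of the amide would replace the carbon-nitrogen double bond of the imidate and supply a large driving force. The trichloromethyl group was thought to make the imidate oxygen a better leaving partner and so assist the breaking bond. The tert-butyl group on C5 should slow the approach of the nitrogen to that carbon. The forecaster expected a nontrivial barrier below that of an unsubstituted hydrocarbon shift. It expected N8-C5 to remain long at the transition state, since the incoming nitrogen would face a carbon with a large substituent. It expected O9-C2 to be stretched, since the oxygen should depart easily. The forecaster concluded that the transition state should be early, since the product should lie far below the reactant and both distances should be only partway between bonded and nonbonded values.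

The answer starts with the energy of the two ends and of the climb between them. For these energies, the level is PBE0-D3(BJ)/def2-TZVP//B3LYP-D3(BJ)/def2-SVP in the gas phase and the energies are given in electronic energy with zero-point energy, unless something else is named; a barrier is counted from the minimum at the reactant end of the path. The shift comes with a -15.3 kcal/mol reaction energy in electronic energy with zero-point energy between the minima at the two ends of the path at PBE0-D3(BJ)/def2-TZVP//B3LYP-D3(BJ)/def2-SVP in the gas phase.

How high is the climb? With the saddle point and the minima on both sides kept as optimised at B3LYP-D3(BJ)/def2-SVP, the barrier in electronic energy with zero-point energy above the minimum at the reactant end of the path in the gas phase comes to 27.0 kcal/mol at B3LYP-D3(BJ)/def2-SVP, 28.9 kcal/mol at B3LYP/6-31G(d), 24.9 kcal/mol at B3LYP-D3(BJ)/6-31G(d), 32.1 kcal/mol at ωB97M-V/def2-TZVP and 29.6 kcal/mol at PBE0-D3(BJ)/def2-TZVP. The blind forecast of 24.0 kcal/mol for the barrier in electronic energy with zero-point energy above the minimum at the reactant end of the path at PBE0-D3(BJ)/def2-TZVP//B3LYP-D3(BJ)/def2-SVP in the gas phase came out 5.6 kcal/mol too low.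

The next question is the geometry of the transition state, where the reacting atoms form a ring of six atoms in a chair. The ring runs through C5, C7, C2, O9, C4 and N8, and N8 closes it onto C5. How long are the two bonds that form and break? The optimised structures give an N8-C5 distance of 1.47 Å at the product end of the path and an N8-C5 distance of 2.26 Å at the transition state. The forecast of 2.20 Å for N8-C5 came out 0.06 Å too short, which counts as a hit. The other bond has an O9-C2 distance of 1.43 Å at the reactant end of the path and an O9-C2 distance of 2.00 Å at the transition state. The forecast of 1.90 Å for O9-C2 came out 0.10 Å too short, which counts as a hit.

For the state of the bonds and atoms, by bond order is meant the Wiberg bond order in the IAO basis, by charge the IAO charge, at B3LYP-D3(BJ)/def2-SVP. The two reacting bonds show a bond order of 0.27 for N8-C5 at the transition state and a bond order of 0.35 for O9-C2. On the side of the ring around C4 stand a bond order of 1.40 for C4-O9 and a bond order of 1.57 for N8-C4. The three carbons of the allyl part have a bond order of 1.44 for C2-C7 and a bond order of 1.47 for C7-C5.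

Where does the charge sit? The oxygen carries -0.33 e on O9 at the reactant end of the path and -0.44 e on O9 at the transition state. The nitrogen carries -0.47 e on N8 at the reactant end of the path and -0.47 e on N8 at the transition state. The two carbon termini complete the account, one with -0.04 e on C2 at the reactant end of the path and -0.10 e on C2 at the transition state, the other with -0.13 e on C5 at the reactant end of the path and 0.01 e on C5 at the transition state.

What remains is the shape of the path and the place of the transition state on it. Along the path the bonds change in one stage. O9-C2 is further along than N8-C5 at the transition state. In numbers, N8-C5 has made 28% of its change in bond order at the transition state, and O9-C2 has made 62% of its change in bond order. The two forming and breaking bonds have made 45% of their change in bond order on average. The structure has a synchronicity of 0.63 at the transition state. The blind forecast that the transition state would be early does not hold: the transition state is central.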